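In `C/[C:3]([CH:9]=O)=[C:1](\C)[NH2:7]>>C[C:3]#[C:1]C.O=[CH:9][NH2:7]`, N7-C9 has to form, C3-C9 has to break and C1-N7 has to break. In this step, as in every member of its class, a carbon-nitrogen bond forms, a carbon-carbon bond breaks, a carbon-nitrogen bond breaks and a carbon-carbon double bond becomes a triple bond; the members are steps that start from one molecule, all from a public data set and recomputed here. In the steps of one class the same bonds change and the same ones share an atom; the members have at most 10 non-hydrogen atoms. The reactant is an open-chain aldehyde with one carbon-carbon double bond, C1-C3. C1 bears a methyl group and the amino group, whose nitrogen is N7. C3 bears the other methyl group and the formyl group, whose carbon is C9. As drawn, the amino and formyl groups stand cis across C1-C3, and so do the two methyl groups. N7 and C9 are the two ends of a chain of four atoms: N7, C1, C3 and C9. These are the reacting atoms, and at the saddle point they form a ring of four atoms. N7-C9 forms between the two ends of the chain. C3-C9 breaks and C1-N7 breaks in the same step. One molecule gives two. In formamide, `[NH2:7][CH:9]=O`, C9 bears N7 where it bore C3. In the alkyne `C[C:3]#[C:1]C`, C1-C3 rises to a triple bond, and C1 and C3 each bear one methyl group. Measured from the minimum at the reactant end of the path, the two barriers share one level, B3LYP-D3(BJ)/def2-SVP in the gas phase, which also gave geometries and harmonic frequencies; in this class one molecule passes through the saddle point. The energy that vibrations keep at absolute zero, the zero-point energy, differs between starting point and saddle point: that difference is added to the electronic barrier. The electronic barrier of this step, 79.7 kcal/mol, becomes 77.9 kcal/mol with zero-point energy: the correction amounts to -1.8 kcal/mol. Over 50 counted steps of the class: a median correction of -2.8 kcal/mol, -3.8 kcal/mol to -2.2 kcal/mol for four in five; this step's correction lies over that range. With only the electronic barrier of a further step in hand: take off 2.8 kcal/mol, keep 1.0 kcal/mol as margin; at least four of five counted steps lay inside. Tried on this step: 79.7 kcal/mol with 2.8 kcal/mol taken off comes to 76.9 kcal/mol; the calculation gives 77.9 kcal/mol: 1.0 kcal/mol off, inside the margin; the margin is the greater distance from the median to an end of the range, so a step past the end nearer the median may still fall inside it.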